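`Fc1c(F)c(F)c([C@@H:7]([CH2:9][CH:1]=[CH2:6])[CH:5]=[CH2:8])c(F)c1F`

The pentafluorophenyl ring sits on C7, a saturated carbon that also bears a vinyl group, made up of C5 and C8, and a methylene, C9. From C9 the chain goes on to C1 and the terminal C6, a second vinyl group. The whole step as drawn is `Fc1c(F)c(F)c([C@@H:7]([CH2:9][CH:1]=[CH2:6])[CH:5]=[CH2:8])c(F)c1F>>Fc1c(F)c(F)c(/[CH:7]=[CH:5]\[CH2:8][CH2:6][CH:1]=[CH2:9])c(F)c1F`.

The step drawn here, read from left to right, is a Cope rearrangement.

What changes in the bonds? C6-C8 forms and C9-C7 breaks. C1-C9 rises to a double bond and C7-C5 rises to a double bond, while C6-C1 drops to a single bond and C5-C8 drops to a single bond. At the saddle point the reacting atoms form a ring of six atoms, in a chair. In the product the pentafluorophenyl ring stands on the double bond C7-C5.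

What should the step cost? The forecaster reasoned that the aryl group on C7 would stabilise radical character developing there at the transition state. It expected that group to bring the barrier down. The forecaster thought the electron-poor ring should still delocalise that partial radical.

What should the step yield? The forecaster expected the rearrangement to be downhill. It reasoned that the C7-C5 double bond would gain conjugation with the ring and that an internal disubstituted alkene would replace a terminal one.

How high is the barrier, then? Energies are given in electronic energy at ωB97M-V/def2-TZVP//B3LYP-D3(BJ)/def2-SVP in the gas phase and a barrier is counted from the reactant at its lowest located minimum, unless something else is named. The calculation arrives at a barrier that comes to 42.0 kcal/mol above the reactant at its lowest located minimum, in electronic energy at ωB97M-V/def2-TZVP//B3LYP-D3(BJ)/def2-SVP in the gas phase. The blind forecast of 29.0 kcal/mol for the barrier in electronic energy above the reactant at its lowest located minimum at ωB97M-V/def2-TZVP//B3LYP-D3(BJ)/def2-SVP in the gas phase turned out 13.0 kcal/mol too low.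

Is there another place to start the count? The path has a starting point of its own, the minimum at its reactant end. That zero brings a barrier that comes to 38.7 kcal/mol above the minimum at the reactant end of the path, in electronic energy at ωB97M-V/def2-TZVP//B3LYP-D3(BJ)/def2-SVP in the gas phase.

What do other levels make of the same saddle point? One set of structures, the saddle point and the minima on both sides as optimised at B3LYP-D3(BJ)/def2-SVP, gives a barrier in electronic energy above the reactant at its lowest located minimum in the gas phase of 34.0 kcal/mol at B3LYP-D3(BJ)/def2-SVP, 36.3 kcal/mol at PBE0-D3(BJ)/def2-TZVP, 42.6 kcal/mol at ωB97X-D/6-311+G(d,p), 42.2 kcal/mol at ωB97X-D/def2-SVP and 42.0 kcal/mol at ωB97M-V/def2-TZVP. The shifts can then be taken one at a time. To begin with, set against B3LYP-D3(BJ)/def2-SVP, PBE0-D3(BJ)/def2-TZVP//B3LYP-D3(BJ)/def2-SVP raises the barrier, counted from the reactant at its lowest located minimum, by 2.3 kcal/mol; both barriers are in electronic energy in the gas phase. Next, set against B3LYP-D3(BJ)/def2-SVP, ωB97X-D/def2-SVP//B3LYP-D3(BJ)/def2-SVP raises the barrier, counted from the reactant at its lowest located minimum, by 8.2 kcal/mol; both barriers are in electronic energy in the gas phase. Likewise, set against B3LYP-D3(BJ)/def2-SVP, ωB97X-D/6-311+G(d,p)//B3LYP-D3(BJ)/def2-SVP raises the barrier, counted from the reactant at its lowest located minimum, by 8.6 kcal/mol; both barriers are in electronic energy in the gas phase.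

Does a surrounding continuum move the barrier? Four cases answer this. In the opening case, going from the gas phase to a conductor-like polarizable continuum model of acetonitrile at B3LYP-D3(BJ)/def2-SVP, in electronic energy, moves the barrier, counted from the reactant at its lowest located minimum, by 0.1 kcal/mol: the two values count as about the same. In the second, going from the gas phase to the SMD (solvation model based on density) continuum model of acetonitrile at B3LYP-D3(BJ)/def2-SVP, in electronic energy, moves the barrier, counted from the reactant at its lowest located minimum, by 0.6 kcal/mol: the two values count as about the same. In the third, going from the gas phase to a conductor-like polarizable continuum model of toluene at B3LYP-D3(BJ)/def2-SVP, in electronic energy, moves the barrier, counted from the reactant at its lowest located minimum, by 0.1 kcal/mol: the two values count as about the same. And in the fourth, going from the gas phase to the SMD (solvation model based on density) continuum model of toluene at B3LYP-D3(BJ)/def2-SVP, in electronic energy, moves the barrier, counted from the reactant at its lowest located minimum, by 0.4 kcal/mol: the two values count as about the same.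

Where does the step lead? The rearrangement has a -1.0 kcal/mol reaction energy between the reactant and the product, each at its lowest located minimum, in electronic energy at ωB97M-V/def2-TZVP//B3LYP-D3(BJ)/def2-SVP in the gas phase. The blind forecast of -7.0 kcal/mol for the reaction energy in electronic energy between the reactant and the product, each at its lowest located minimum at ωB97M-V/def2-TZVP//B3LYP-D3(BJ)/def2-SVP in the gas phase turned out 6.0 kcal/mol too low. The path shows a -4.3 kcal/mol reaction energy between the minima at the two ends of the path, in electronic energy at ωB97M-V/def2-TZVP//B3LYP-D3(BJ)/def2-SVP in the gas phase. The calculation also holds a -5.6 kcal/mol reaction energy between the minima at the two ends of the path, in electronic energy at B3LYP-D3(BJ)/def2-SVP in the gas phase.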